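Start with what you can read off the drawing. In `C[N+:6](=[CH2:8])[N-:9]C(=O)c1ccccc1` you see N6 carrying a methyl group and a double bond to the methylene end C8. Beside it stands N9, with the negative charge and a benzoyl group. In `CO[C:2]#[CH:1]` the triple bond joins C1, which bears a hydrogen, to C2, which bears a methoxy group. The whole step runs `C[N+:6](=[CH2:8])[N-:9]C(=O)c1ccccc1.CO[C:2]#[CH:1]>>CO[C:2]1=[CH:1][N:9](C(=O)c2ccccc2)[N:6](C)[CH2:8]1`.

The step drawn here, read from left to right, is a 1,3-dipolar cycloaddition of an azomethine imine to an alkyne.

Two bonds form: C8-C2 and N9-C1. C8-N6 drops to a single bond, and C1-C2 drops to a double bond. The product `COC1=CN(C(=O)c2ccccc2)N(C)C1` holds a five-membered ring.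

How high is the climb, judged from the structures alone? The forecaster reasoned that the benzoyl group would spread the negative charge on N9 and raise the barrier. It thought the alkyne a modest partner. The methoxy group was thought to give little help to the main orbital interaction. The forecaster expected the step to release energy because two new bonds would form at the expense of two pi bonds. It reasoned that the lost delocalisation in the dipole would temper this slightly.

So what comes out? Unless something else is named, an energy here is an electronic energy at ωB97M-V/def2-TZVP on geometries from B3LYP-D3(BJ)/def2-SVP in the gas phase and a barrier is counted from the separated molecules. For this saddle point the calculation gives a barrier of 12.5 kcal/mol above the separated molecules, in electronic energy at ωB97M-V/def2-TZVP//B3LYP-D3(BJ)/def2-SVP in the gas phase. The blind forecast of 17.0 kcal/mol for the barrier in electronic energy above the separated molecules at ωB97M-V/def2-TZVP//B3LYP-D3(BJ)/def2-SVP in the gas phase came out 4.5 kcal/mol too high.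

What changes when you leave the bare electronic energy? Zero-point energy brings you to a barrier of 13.3 kcal/mol above the separated molecules, in electronic energy with zero-point energy at ωB97M-V/def2-TZVP//B3LYP-D3(BJ)/def2-SVP in the gas phase. The barrier, counted from the separated molecules, moves by 0.8 kcal/mol when electronic energy with zero-point energy takes the place of electronic energy at B3LYP-D3(BJ)/def2-SVP in the gas phase: the two values count as about the same. Enthalpy comes next, with a barrier of 12.9 kcal/mol above the separated molecules, in enthalpy at ωB97M-V/def2-TZVP//B3LYP-D3(BJ)/def2-SVP in the gas phase. The barrier, counted from the separated molecules, moves by 0.4 kcal/mol when enthalpy takes the place of electronic energy at B3LYP-D3(BJ)/def2-SVP in the gas phase: the two values count as about the same. Then comes free energy, with a barrier of 25.6 kcal/mol above the separated molecules, in free energy (harmonic, 1 atm) at ωB97M-V/def2-TZVP//B3LYP-D3(BJ)/def2-SVP in the gas phase. The barrier, counted from the separated molecules, rises by 13.1 kcal/mol when free energy (harmonic, 1 atm) takes the place of electronic energy at B3LYP-D3(BJ)/def2-SVP in the gas phase. And the low modes? Their treatment gives a barrier of 26.3 kcal/mol above the separated molecules, in free energy (low modes after Grimme, 1 atm) at ωB97M-V/def2-TZVP//B3LYP-D3(BJ)/def2-SVP in the gas phase. The barrier, counted from the separated molecules, rises by 13.8 kcal/mol when free energy (low modes after Grimme, 1 atm) takes the place of electronic energy at B3LYP-D3(BJ)/def2-SVP in the gas phase.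

What is a standard state? A standard state is the fixed concentration or pressure at which each species is counted, and for dissolved molecules that is a molar concentration. Moving to that state gives a barrier of 23.7 kcal/mol above the separated molecules, in free energy (harmonic, 1 M) at ωB97M-V/def2-TZVP//B3LYP-D3(BJ)/def2-SVP in the gas phase. With the low modes treated as before, you reach a barrier of 24.4 kcal/mol above the separated molecules, in free energy (low modes after Grimme, 1 M) at ωB97M-V/def2-TZVP//B3LYP-D3(BJ)/def2-SVP in the gas phase.

Now hold the geometries fixed and swap the method. One set of structures, the saddle point and the minima on both sides as optimised at B3LYP-D3(BJ)/def2-SVP, gives a barrier in electronic energy above the separated molecules in the gas phase of 7.9 kcal/mol at B3LYP-D3(BJ)/def2-SVP, 6.6 kcal/mol at B3LYP-D3(BJ)/6-31G(d), 7.1 kcal/mol at PBE0-D3(BJ)/def2-SVP, 9.5 kcal/mol at PBE0-D3(BJ)/def2-TZVP and 12.5 kcal/mol at ωB97M-V/def2-TZVP. From B3LYP-D3(BJ)/def2-SVP to B3LYP-D3(BJ)/6-31G(d)//B3LYP-D3(BJ)/def2-SVP the barrier, counted from the separated molecules, falls by 1.3 kcal/mol; both barriers are in electronic energy in the gas phase. Next, from B3LYP-D3(BJ)/def2-SVP to PBE0-D3(BJ)/def2-SVP//B3LYP-D3(BJ)/def2-SVP the barrier, counted from the separated molecules, moves by 0.8 kcal/mol: the two values count as about the same; both barriers are in electronic energy in the gas phase. Finally, from B3LYP-D3(BJ)/def2-SVP to PBE0-D3(BJ)/def2-TZVP//B3LYP-D3(BJ)/def2-SVP the barrier, counted from the separated molecules, rises by 1.6 kcal/mol; both barriers are in electronic energy in the gas phase.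

Where does the step lead? The path ends with a -65.1 kcal/mol reaction energy between the minima at the two ends of the path, in electronic energy at ωB97M-V/def2-TZVP//B3LYP-D3(BJ)/def2-SVP in the gas phase. It also shows a -63.8 kcal/mol reaction energy between the minima at the two ends of the path, in electronic energy at B3LYP-D3(BJ)/def2-SVP in the gas phase. The full reaction comes to a -67.6 kcal/mol reaction energy between the separate, relaxed molecules of the two sides, in electronic energy at ωB97M-V/def2-TZVP//B3LYP-D3(BJ)/def2-SVP in the gas phase. The blind forecast of -45.0 kcal/mol for the reaction energy in electronic energy between the separate, relaxed molecules of the two sides at ωB97M-V/def2-TZVP//B3LYP-D3(BJ)/def2-SVP in the gas phase came out 22.6 kcal/mol too high.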